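The forecaster thought of a ring closure on seeing `C/[C:7](N)=[C:8](/O)[CH:3]=[O:9]` beside `C[C@@:7]1(N)[O:9][CH:3]=[C:8]1O`. The chain runs from C7 through C8 and C3 to O9. In the product these four atoms make a ring, and the C7-O9 bond forms. As drawn, C8-C7 drops to a single bond, C8-C3 rises to a double bond, and C3-O9 drops to a single bond.

How high would the climb be? The forecaster reasoned that the amino group on C7 and the hydroxyl group on C8 feed electron density into the conjugated aldehyde. It reasoned that this should stabilise the open chain and leave C7 a poor partner for an attacking oxygen. The four-membered product was expected to lie above the reactant, since the forecaster held that it keeps only one double bond of the conjugated chain. The barrier would then have to exceed that reaction energy. The forecaster judged closures of this type to be demanding already, and it thought that the stabilised reactant should push the barrier up further.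

Where on the path would the saddle point lie? The forecaster argued that a closure with a product above the reactant should have a transition state like the product. It expected the ring to be largely made there, with the new bond of carbon to oxygen fairly short.

Now the calculation, geometry first. The reacting atoms form a ring of four at the saddle point, which carries a single imaginary frequency of 244i cm-1. The calculation gives C7-O9 measuring 2.03 Å at the transition state, and the same contact ends as C7-O9 measuring 1.51 Å at the product end of the path.

How far have the bonds gone at that point? A word on the measure: bond orders are Wiberg bond orders in the IAO basis and charges are IAO charges, at B3LYP-D3(BJ)/def2-SVP. The calculation finds a C7-O9 bond order of 0.37 at the transition state and a C8-C7 bond order of 1.00. Along the rest of the chain it finds a C8-C3 bond order of 1.57 and a C3-O9 bond order of 1.29. In terms of progress, C7-O9 has covered 40% of the way to its product bond order. On the course of the changes, along the path the bonds change in one stage.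

What happens to the charges on the two atoms that join? The calculation puts a charge of 0.17 e on C7 at the reactant end of the path and a charge of -0.44 e on O9. At the saddle point it puts a charge of 0.28 e on C7 at the transition state and a charge of -0.53 e on O9.

The energies need a convention: barriers are counted from the minimum at the reactant end of the path; unless something else is named they are given in electronic energy, in the gas phase, at ωB97M-V/def2-TZVP//B3LYP-D3(BJ)/def2-SVP. According to the calculation, the same saddle point gives a barrier in electronic energy above the minimum at the reactant end of the path in the gas phase of 43.3 kcal/mol at B3LYP-D3(BJ)/def2-SVP, 42.7 kcal/mol at M06-2X/def2-TZVP and 40.2 kcal/mol at ωB97M-V/def2-TZVP. For the step as a whole it gives a reaction energy of 28.0 kcal/mol in electronic energy between the minima at the two ends of the path at ωB97M-V/def2-TZVP//B3LYP-D3(BJ)/def2-SVP in the gas phase.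

That leaves the three guesses. On the energy, the blind forecast of 42.0 kcal/mol for the barrier in electronic energy above the minimum at the reactant end of the path at ωB97M-V/def2-TZVP//B3LYP-D3(BJ)/def2-SVP in the gas phase came out 1.8 kcal/mol too high, which counts as a hit. On the length of the new bond, the blind forecast of 1.95 Å for C7-O9 at the transition state came out 0.08 Å too short, which counts as a hit. On the place of the saddle point along the path, the blind forecast that the transition state would be late does not hold: the transition state is central.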